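Student: How close can someone get to the barrier and the transition state of this ring closure from the drawn structures alone?

Let me begin with what the forecaster could see. It had the open-chain reactant `C[C:3](=[N:5]\O)/[C:8](C)=[CH:2]/N`, the four-membered ring product `C[C:3]1=[C:8](C)[CH:2](N)[N:5]1O`, the list of bonds that change, and the method that would be used. It saw no number of the calculation.

Read the structures with me. The chain runs from C2, which bears the amino group, over C8 and C3, each with a methyl group, to N5, which bears the hydroxyl group. The two ends meet and C2-N5 forms. C8-C2 drops to a single bond, C3-C8 rises to a double bond, and C3-N5 drops to a single bond. Four reacting atoms make up the ring of the transition state.

Now the reasoning. The forecaster reasoned that two double bonds are traded for one double bond and a small ring, so the closure should cost energy. It thought that the amino group on C2 and the hydroxyl group on N5 would give the closure a polar character, which should take something off the barrier. The forecaster still expected a barrier of the height that it held to be normal for closing a four-membered ring from a diene. The forecaster argued that a closure costing so much energy should have a late transition state. It expected the new bond at that point to be shorter than in closures between two carbon ends, because it thought that the nitrogen end is smaller and that a product-like geometry would be reached late.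

Then the calculation. On the course of the path, the path has a single stage. At the saddle point it gives C2-N5 at 1.97 Å at the transition state, to be set beside C2-N5 at 1.54 Å at the product end of the path. A word on definitions: charges are IAO charges and bond orders are Wiberg bond orders in the IAO basis, at B3LYP-D3(BJ)/def2-SVP. The calculation gives C2-N5 with a bond order of 0.51 at the transition state, and C2-N5 has made 54% of its change in bond order. Around the ring it finds C8-C2 with a bond order of 1.15, C3-C8 with a bond order of 1.52 and C3-N5 with a bond order of 1.29. For the polar character, the calculation gives a charge of -0.01 e on C2 at the reactant end of the path and a charge of -0.17 e on N5. At the saddle point it gives a charge of 0.07 e on C2 at the transition state and a charge of -0.19 e on N5.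

The energies need a convention: what follows is electronic energy at ωB97M-V/def2-TZVP on geometries from B3LYP-D3(BJ)/def2-SVP in the gas phase wherever nothing else is named, with each barrier counted from the minimum at the reactant end of the path. The calculation gives a 31.0 kcal/mol barrier in electronic energy above the minimum at the reactant end of the path at ωB97M-V/def2-TZVP//B3LYP-D3(BJ)/def2-SVP in the gas phase. For the whole step it gives a reaction energy of 17.3 kcal/mol in electronic energy between the minima at the two ends of the path at ωB97M-V/def2-TZVP//B3LYP-D3(BJ)/def2-SVP in the gas phase.

Now guess by guess. On the distance: the blind forecast of 2.00 Å for C2-N5 at the transition state came out 0.03 Å too long, which counts as a hit. On the place of the saddle point along the path: the blind forecast that the transition state would be late does not hold: this is a central transition state. On the height: the blind forecast of 38.0 kcal/mol for the barrier in electronic energy above the minimum at the reactant end of the path at ωB97M-V/def2-TZVP//B3LYP-D3(BJ)/def2-SVP in the gas phase came out 7.0 kcal/mol too high.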